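How high is the barrier when this four-membered ring falls apart, and how far have its two breaking bonds stretched at the top?

Let us begin with what the forecaster could see, and what not. The forecaster could see the drawn structures, the list of bonds that change, the level, the medium and the question. It could see no number from the calculation. You can look at the same drawing: `COC[C@@H:7]1[CH2:5][C:3](=O)[CH2:1]1>>COC[CH:7]=[CH2:1].O=[C:3]=[CH2:5]`.

The reactant `COC[CH:7]1[CH2:5][C:3](=O)[CH2:1]1` has a four-membered ring. C3 carries the carbonyl oxygen, C1 and C5 are the two methylene carbons, and C7 bears the methoxymethyl group. C7 is joined to C1 and C5, and C3 is joined to the same two atoms. Two ring bonds break, C5-C7 and C1-C3. C5-C3 rises to a double bond, and C7-C1 rises to a double bond. On the right of the arrow, C3 is the central carbon of `C=C=O`, and C1 and C7 are the two ends of the double bond in `C=CCOC`.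

The step drawn here, read from left to right, is a [2+2] cycloreversion of a cyclobutanone to a ketene and an alkene.

What should such a step cost? The forecaster reasoned that two strong carbon-carbon bonds break with scant bonding in return until the double bonds of the fragments are complete. It concluded that this cost should give the barrier its height. Which ring bond stretches more? The forecaster argued that the carbonyl group should decide. It reasoned that opening C1-C3 would let electron density flow into the carbon-oxygen group and would begin the ketene, so C1-C3 should be the longer bond at the top of the climb. C5-C7 should stay tighter, it argued, on the mistaken premise that nothing on C5 would stabilize the separating fragment; in fact C5 is joined to the carbonyl group, which can stabilize a negative charge or a radical there. The forecaster pictured a transition state central between ring and fragments.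

Now to the calculation, one quantity at a time, with the energies coming ahead of the geometry. Barriers are counted from the reactant at its lowest located minimum; unless something else is named they are given in free energy (harmonic, 1 atm), in the gas phase, at ωB97M-V/def2-TZVP//B3LYP-D3(BJ)/def2-SVP. Set the two sides of the equation against each other and the calculation gives a reaction energy of 11.7 kcal/mol in free energy (harmonic, 1 atm) between the separate, relaxed molecules of the two sides at ωB97M-V/def2-TZVP//B3LYP-D3(BJ)/def2-SVP in the gas phase.

Next comes the climb to the saddle point. With the saddle point and the minima on both sides kept as optimised at B3LYP-D3(BJ)/def2-SVP, the barrier in free energy (harmonic, 1 atm) above the reactant at its lowest located minimum in the gas phase comes to 45.8 kcal/mol at B3LYP-D3(BJ)/def2-SVP, 47.0 kcal/mol at B3LYP/6-31G(d), 49.6 kcal/mol at M06-2X/6-311+G(d,p), 51.2 kcal/mol at PBE0-D3(BJ)/def2-SVP and 51.1 kcal/mol at ωB97M-V/def2-TZVP. The blind forecast of 50.0 kcal/mol for the barrier in free energy (harmonic, 1 atm) above the reactant at its lowest located minimum at ωB97M-V/def2-TZVP//B3LYP-D3(BJ)/def2-SVP in the gas phase lies 1.1 kcal/mol under the calculated value and counts as a hit.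

What of a surrounding continuum? Going from the gas phase to a conductor-like polarizable continuum model of toluene at B3LYP-D3(BJ)/def2-SVP, in electronic energy, lowers the barrier, counted from the reactant at its lowest located minimum, by 1.1 kcal/mol. Going from the gas phase to a conductor-like polarizable continuum model of acetonitrile at B3LYP-D3(BJ)/def2-SVP, in electronic energy, lowers the barrier, counted from the reactant at its lowest located minimum, by 2.1 kcal/mol.

Now look at the structure at the top of the climb. It carries a single imaginary frequency of 285i cm-1. In that one motion, C5-C7 makes up 45% of the stretching of the two breaking bonds in the imaginary mode, and C1-C3 makes up 55% of the stretching of the two breaking bonds in the imaginary mode.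

Follow the two ring bonds from the start. The path opens with C5-C7 measuring 1.56 Å at the reactant end of the path and C1-C3 measuring 1.53 Å. The optimised structure has C5-C7 measuring 2.58 Å at the transition state. The forecast of 2.05 Å for C5-C7 is 0.53 Å shorter than the calculated value. Its ring partner appears as C1-C3 measuring 1.69 Å. The forecast of 2.30 Å for C1-C3 is 0.61 Å longer than the calculated value. Side by side, C1-C3 at the transition state, 1.69 Å, is shorter than C5-C7, 2.58 Å.

Bond orders and charges need one convention: the bond orders are of Wiberg's kind, in the IAO basis and the charges are IAO charges, at B3LYP-D3(BJ)/def2-SVP. Take the carbon that carries the methoxymethyl group: the path runs from C7 with a charge of -0.12 e at the reactant end of the path to C7 with a charge of -0.01 e at the transition state. The methylene carbon across the breaking bond runs from C5 with a charge of -0.32 e at the reactant end of the path to C5 with a charge of -0.40 e at the transition state.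

The two ring bonds carry a bond order of 0.30 for C5-C7 and a bond order of 0.67 for C1-C3. Within each fragment, the bonds carry a bond order of 1.41 for C5-C3 and a bond order of 1.24 for C7-C1. As for the sequence, along the path C5-C7 changes before C1-C3, and at the transition state, C1-C3 is less advanced than C5-C7. Seen whole, the path runs in one stage. In terms of progress, C5-C7 has made 70% of its change in bond order at the transition state, and C1-C3 has made 30% of its change in bond order. The two breaking bonds have made 50% of their change in bond order on average. The blind forecast that the transition state would be central holds: the saddle point is central.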